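`C[C:7](=[O:8])[CH2:1][B:3](c1cccnc1)c1cccnc1>>C[C:7]([O:8][B:3](c1cccnc1)c1cccnc1)=[CH2:1]`

`CC[B:3](CC)[CH2:1][C:7](C)=[O:8]>>CC[B:3](CC)[O:8][C:7](C)=[CH2:1]`

Each of the two reactions drawn here, read from left to right, is a 1,3-shift of boron from carbon to oxygen in an alpha-boryl ketone.

The single change between the two structures lies on boron: the 3-pyridyl member carries two 3-pyridyl groups on B3, and the ethyl member carries two ethyl groups there. A 3-pyridyl group is a six-membered ring holding one nitrogen atom; an ethyl group is an open chain of two carbons. All else in the two reactants is identical. Each is a methyl ketone with a boron-bearing methylene at its alpha position: the carbonyl carbon C7 is double-bonded to O8 and holds a methyl group, and its other neighbour is the methylene carbon C1, which is bonded to B3. Boron has three neighbours in each reactant: C1 and the two varied groups. Each reaction involves one molecule, and each product is an isomer of its reactant. In both reactions B3-O8 forms and B3-C1 breaks, while C7-O8 drops to a single bond and C1-C7 rises to a double bond. The varied groups stand directly on B3, the atom that gains one bond and loses another, and their own bonds to boron are drawn alike on both sides of each arrow. Each product is a boron enolate with a terminal methylene at C1 and the methyl group on C7; O8 now bridges C7 and B3, and B3 keeps its two 3-pyridyl or two ethyl groups.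

The two barriers have the same kind of zero: the reactant at its lowest located minimum; no lower barrier is named where the two lie within 1.0 kcal/mol; one set of geometries, from B3LYP-D3(BJ)/def2-SVP, serves both kinds of energy, and the harmonic frequencies come from there too; every barrier below is computed at B3LYP-D3(BJ)/def2-SVP in the gas phase; a free energy here means 298.15 K and an ideal gas at 1 atm for every molecule.

In electronic energy one finds a barrier of 11.7 kcal/mol for the 3-pyridyl member and of 10.0 kcal/mol for the ethyl member, a gap of 1.7 kcal/mol with the ethyl member as the lower.

For the 3-pyridyl member the barrier in free energy is 10.7 kcal/mol, for the ethyl member it is 11.0 kcal/mol: the two lie 0.3 kcal/mol apart, too close to call.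

Between electronic energy and free energy the two barriers move by -1.0 kcal/mol (the 3-pyridyl member) and +1.0 kcal/mol (the ethyl member); the gap, the ethyl member's barrier less the 3-pyridyl member's, goes from -1.7 kcal/mol to +0.3 kcal/mol: a move of 2.0 kcal/mol.

Across 30 counted pairs of 35 reactions in this class, a barrier's move has a median size of 1.4 kcal/mol, a gap's move one of 1.0 kcal/mol, and eight of ten gaps move by no more than 2.0 kcal/mol; the order that is called in electronic energy, in 23 pairs, stands in free energy in 19, is turned round in none and is too close to call in 4; this pair is among those counted.

As for a further pair of this class, the gap in electronic energy stands for the gap in free energy, give or take 2.0 kcal/mol in eight cases of ten; a single barrier moves further, though by less than twice as much: 1.4 kcal/mol in the median against 1.0 kcal/mol; what is counted is what the change of the kind of energy does to a pair's gap, not the error of the harmonic treatment.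

For this pair the gap's move is 2.0 kcal/mol: within the 2.0 kcal/mol that covers eight cases of ten; and the order that is called in electronic energy cannot be called in free energy.

How often such an estimate holds was counted on some computed cases of the class; for further cases it may hold less often.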